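`CO[C@:11]12[CH:5]=[CH:1][C@H:9]([C:10](=O)[O:3]1)[CH:6]=[C:7]2SC>>CO[c:11]1[cH:5][cH:1][cH:9][cH:6][c:7]1SC.O=[C:10]=[O:3]`

`CO[C@@:11]12[CH:5]=[CH:1][C@@H:9]([C:10](=O)[O:3]1)[CH:6]=[C:7]2C(F)(F)F>>CO[c:11]1[cH:5][cH:1][cH:9][cH:6][c:7]1C(F)(F)F.O=[C:10]=[O:3]`

The two reactions shown share their class: either one, taken from left to right as drawn, is a retro-Diels-Alder loss of carbon dioxide from the bicyclic adduct of a 2-pyrone and an alkyne.

The single change between the two structures is the group on C7: a methylthio group in the methylthio member, a trifluoromethyl group in the trifluoromethyl member. On the left-hand side of each reaction stands one bicyclic molecule with C9 and C11 as its bridgeheads. Three bridges of two atoms link these bridgeheads: C1 and C5, joined by a double bond; C6 and C7, joined by a double bond; and C10 and O3, with C10 also carrying a carbonyl oxygen. C11 bears a methoxy group and O3 as well as its two ring carbons. The right-hand side holds two molecules: a benzene ring built from C11, C5, C1, C9, C6 and C7, and carbon dioxide, made up of C10, O3 and the carbonyl oxygen. The bonds C9-C10 and C11-O3 are gone, and O3-C10 rises to a double bond. C1-C5 and C6-C7, drawn double on the left, and C9-C1, C9-C6, C5-C11 and C11-C7, drawn single there, are the six bonds of the benzene ring on the right. The changed group is bonded to C7 on both sides. C7 is an end of C11-C7 and C6-C7, and it stands next to C11, an end of the C11-O3 bond. C6 stands between C7 and C9, an end of the C9-C10 bond.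

One definition serves both members: right-hand side less left-hand side, taken between the separate, relaxed molecules of the two sides; the four numbers rest on the structures optimised at B3LYP-D3(BJ)/def2-SVP; lower means further towards the negative; at 1.0 kcal/mol or less apart, two reaction energies are too close to call; only the level changes; the reaction energies stay electronic and in the gas phase. The reaction energies at M06-2X/def2-TZVP are -42.2 kcal/mol (the methylthio member) and -46.2 kcal/mol (the trifluoromethyl member); the difference comes to 4.0 kcal/mol, and the lower value belongs to the trifluoromethyl member. The methylthio member has a reaction energy of -39.3 kcal/mol at ωB97M-V/def2-TZVP, the trifluoromethyl member one of -43.0 kcal/mol: the trifluoromethyl member is lower in reaction energy by 3.7 kcal/mol. The trifluoromethyl member's reaction energy less the methylthio member's equals the energy of an exchange on paper, in which the trifluoromethyl member's reaction runs forwards and the methylthio member's backwards. From M06-2X/def2-TZVP to ωB97M-V/def2-TZVP, +2.9 kcal/mol is the shift of the methylthio member's reaction energy and +3.2 kcal/mol that of the trifluoromethyl member's: the difference goes from -4.0 kcal/mol to -3.7 kcal/mol, a change of 0.3 kcal/mol. For 326 pairs from 245 reactions of the class, one reaction energy shifts by 2.7 kcal/mol and a pair's difference by 0.2 kcal/mol (median sizes); in eight pairs out of ten the difference changes by 0.3 kcal/mol at most; for the 242 pairs that can be ranked at M06-2X/def2-TZVP, the ranking at ωB97M-V/def2-TZVP is the same in 228, reversed in none and too close to call in 14; this pair was itself counted. Looking ahead to the next pair of this class, no correction is applied: the difference at M06-2X/def2-TZVP is taken over at ωB97M-V/def2-TZVP, and eight times out of ten that misses by 0.3 kcal/mol or less; the ranking is kept in 228 of 242 ranked pairs; the 0.2 kcal/mol of a difference compares with 2.7 kcal/mol for a reaction energy on its own: at least double; what is measured is the change of level, not the error of either level. Held against that rule, this pair's difference changes by 0.3 kcal/mol, within the rule's 0.3 kcal/mol; and the trifluoromethyl member keeps the lower reaction energy from M06-2X/def2-TZVP to ωB97M-V/def2-TZVP.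

How often such an estimate holds was counted on some computed cases of the class; for further cases it may hold less often.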